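`O[C:6](O)=[O:8].O[C:4]1([OH:3])C[CH2:2]1`

Two hydroxyl groups and a double bond to O8 sit on C6 of carbonic acid, while two hydroxyl groups sit on C4 of the other molecule, a cyclopropane, with the methylene carbon C2 next to C4: `O[C:6](O)=[O:8].O[C:4]1([OH:3])C[CH2:2]1>>O[C:6](O)([OH:8])[CH2:2]C[C:4](O)=[O:3]`. What changes in this step is this: a carbon-carbon bond forms, a hydrogen-oxygen bond forms, a carbon-carbon bond breaks, a hydrogen-oxygen bond breaks, a carbon-oxygen single bond becomes a double bond and a carbon-oxygen double bond becomes a single bond; the class of this step holds steps that start from two molecules, taken from a public data set and computed anew, that share one pattern of such changes with it. The sorting looks at the changing bonds and at which of them share an atom, at nothing beyond in the molecules; the members hold up to 10 non-hydrogen atoms. C6 is the carbonyl carbon of the acid and O8 its carbonyl oxygen. In the partner, the three-membered ring is made up of C4, C2 and one further methylene carbon, and one of the hydroxyl groups on C4 is O3-H3. C2 bears two hydrogens beside its two ring bonds. The ring opens at C2-C4, which breaks, and the new bond C6-C2 forms between the carbonyl carbon and that methylene carbon. H3 passes from O3 to O8: O3-H3 breaks and O8-H3 forms. C6-O8 drops to a single bond and C4-O3 rises to a double bond. At the saddle point the reacting atoms form a ring of six atoms: C6, O8, H3, O3, C4 and C2. The product is an open chain of four carbons, in which C6 bears three hydroxyl groups and C4 has become a carboxylic acid carbon, with one hydroxyl group and a double bond to O3. Geometries from B3LYP-D3(BJ)/def2-SVP; on them electronic energies in the gas phase, barriers from the separated molecules. From B3LYP/def2-SVP to B3LYP-D3(BJ)/def2-SVP this step's barrier goes from 34.5 kcal/mol to 28.4 kcal/mol: by -6.1 kcal/mol. In its class, 119 steps computed alike, the same change comes to -6.4 kcal/mol in the median and to between -8.1 kcal/mol and -5.0 kcal/mol in eight of ten: this step lies inside that span. With the median of the class added, the barrier at B3LYP/def2-SVP met the one at B3LYP-D3(BJ)/def2-SVP within 1.7 kcal/mol in eight of ten or more of the counted steps; the same sum and allowance serve for a next step computed alike. With nothing added this step's barriers at B3LYP/def2-SVP and at B3LYP-D3(BJ)/def2-SVP lie 6.1 kcal/mol apart; adding the median gives 28.1 kcal/mol and leaves 0.3 kcal/mol: within the allowance. This step is itself among the 119 steps counted.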